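How high is the barrier of the step `C[Se@@:4]([CH2:7][C:5](N1CCCC1)=[CH2:3])=[O:9]>>C[Se:4][O:9][CH2:3][C:5](N1CCCC1)=[CH2:7]`, and how does that number depend on its starting point and its level of theory?

Selenium Se4 carries a methyl group, the oxygen O9 and the methylene carbon C7. C7 is joined to C5, which bears the pyrrolidinyl nitrogen and a double bond to the methylene end C3. Reading across the arrow, C3-O9 forms and C7-Se4 breaks. In the drawing C5-C7 rises to a double bond, C3-C5 drops to a single bond and Se4-O9 drops to a single bond. At the transition state the reacting atoms form a ring of five atoms. As drawn, from left to right, this step is a [2,3]-sigmatropic rearrangement of an allylic sulfoxide or selenoxide (the Mislow-Evans type).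

From the structures one would expect the nitrogen on C5 to make C3 an electron-rich end for the transferring oxygen. The forecaster reasoned that this polarisation would bring the barrier below that of a simple alkyl-substituted allyl selenoxide. It thought that the long bonds of selenium would make the ring easy to reach, and that the weak bond C7-Se4 would break readily. The forecaster concluded that the barrier should be low. The forecaster reasoned that the reaction would exchange a weak carbon-selenium bond for a strong carbon-oxygen bond. It judged that the nitrogen would stay on the alkene carbon C5 and keep its conjugation. The forecaster concluded that the step should be clearly downhill.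

Energies are given in electronic energy at ωB97M-V/def2-TZVP//B3LYP-D3(BJ)/def2-SVP in the gas phase and a barrier is counted from the reactant at its lowest located minimum, unless something else is named. The climb to the saddle point comes out as a 24.8 kcal/mol barrier at ωB97M-V/def2-TZVP//B3LYP-D3(BJ)/def2-SVP in the gas phase, in electronic energy, above the reactant at its lowest located minimum. The blind forecast of 13.0 kcal/mol for the barrier in electronic energy above the reactant at its lowest located minimum at ωB97M-V/def2-TZVP//B3LYP-D3(BJ)/def2-SVP in the gas phase was 11.8 kcal/mol too low.

The path also has a minimum of its own at its reactant end, and this is a starting point too. That starting point yields a 24.2 kcal/mol barrier at ωB97M-V/def2-TZVP//B3LYP-D3(BJ)/def2-SVP in the gas phase, in electronic energy, above the minimum at the reactant end of the path.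

The level of theory is the next thing to vary. The barrier in electronic energy above the reactant at its lowest located minimum in the gas phase, always with the saddle point and the minima on both sides as optimised at B3LYP-D3(BJ)/def2-SVP, comes to 16.4 kcal/mol at B3LYP-D3(BJ)/def2-SVP, 22.0 kcal/mol at M06-2X/6-31G(d), 21.8 kcal/mol at PBE0-D3(BJ)/def2-TZVP, 25.7 kcal/mol at ωB97X-D/def2-TZVP and 24.8 kcal/mol at ωB97M-V/def2-TZVP. The shifts against the level of the geometry come next. Set against B3LYP-D3(BJ)/def2-SVP, M06-2X/6-31G(d)//B3LYP-D3(BJ)/def2-SVP raises the barrier, counted from the reactant at its lowest located minimum, by 5.6 kcal/mol; both barriers are in electronic energy in the gas phase. Then, set against B3LYP-D3(BJ)/def2-SVP, PBE0-D3(BJ)/def2-TZVP//B3LYP-D3(BJ)/def2-SVP raises the barrier, counted from the reactant at its lowest located minimum, by 5.4 kcal/mol; both barriers are in electronic energy in the gas phase. Finally, set against B3LYP-D3(BJ)/def2-SVP, ωB97X-D/def2-TZVP//B3LYP-D3(BJ)/def2-SVP raises the barrier, counted from the reactant at its lowest located minimum, by 9.3 kcal/mol; both barriers are in electronic energy in the gas phase.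

Where the step leads is the remaining question. The path ends with a reaction energy of -12.9 kcal/mol at ωB97M-V/def2-TZVP//B3LYP-D3(BJ)/def2-SVP in the gas phase, in electronic energy, between the minima at the two ends of the path. The same path has a reaction energy of -16.0 kcal/mol at B3LYP-D3(BJ)/def2-SVP in the gas phase, in electronic energy, between the minima at the two ends of the path. The step has a reaction energy of -14.4 kcal/mol at ωB97M-V/def2-TZVP//B3LYP-D3(BJ)/def2-SVP in the gas phase, in electronic energy, between the reactant and the product, each at its lowest located minimum. The blind forecast of -14.0 kcal/mol for the reaction energy in electronic energy between the reactant and the product, each at its lowest located minimum at ωB97M-V/def2-TZVP//B3LYP-D3(BJ)/def2-SVP in the gas phase was 0.4 kcal/mol too high, which counts as a hit.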